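All four paths start from the same two structures: the diene `Cl[C:2]1=[CH:1][CH:9]=[CH:8]C1` and the alkene `CNC(=O)[CH:6]=[CH2:3]`. The diene ends are C2, which bears the chlorine, and C8. The alkene ends are C6, which bears the methylamide group, and the methylene carbon C3. These ends can pair in two ways. In the ortho paths C2-C6 and C8-C3 form, as in `Cl[C:2]1=[CH:1][CH:9]=[CH:8]C1.CNC(=O)[CH:6]=[CH2:3]>>CNC(=O)[C@H:6]1[C@:2]2(Cl)C[C@@H:8]([CH:9]=[CH:1]2)[CH2:3]1`. In the meta paths C2-C3 and C8-C6 form, as in `Cl[C:2]1=[CH:1][CH:9]=[CH:8]C1.CNC(=O)[CH:6]=[CH2:3]>>CNC(=O)[C@H:6]1[C@H:8]2C[C@:2](Cl)([CH:1]=[CH:9]2)[CH2:3]1`.

Each pairing then goes by two names, endo and exo, and each name has its own product: endo ortho gives `CNC(=O)[C@@H:6]1[CH2:3][C@@H:8]2[CH:9]=[CH:1][C@@:2]1(Cl)C2`, exo meta gives `CNC(=O)[C@@H:6]1[CH2:3][C@@:2]2(Cl)[CH:1]=[CH:9][C@@H:8]1C2`, endo meta gives `CNC(=O)[C@H:6]1[CH2:3][C@@:2]2(Cl)[CH:1]=[CH:9][C@@H:8]1C2` and exo ortho gives `CNC(=O)[C@H:6]1[CH2:3][C@@H:8]2[CH:9]=[CH:1][C@@:2]1(Cl)C2`. In all four, C1-C9 rises to a double bond, and C2-C1, C9-C8 and C6-C3 each drop to a single bond. At each transition state the reacting atoms form a ring of six atoms. Two questions stay open. Which pairing of ends has the smaller barrier? And does the endo or exo name make a difference within a pairing?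

How far have the forming bonds come at each saddle point? Here by bond order is meant the Wiberg bond order in the IAO basis, by charge the IAO charge, at B3LYP-D3(BJ)/def2-SVP. For the ortho pairing with the endo name, the two forming bonds have made 37% of their change in bond order on average at the transition state of the endo ortho path. Turning to the meta pairing, the two forming bonds have made 38% of their change in bond order on average at the transition state of the exo meta path, and the two forming bonds have made 38% of their change in bond order on average at the transition state of the endo meta path. Back at the ortho pairing, the two forming bonds have made 38% of their change in bond order on average at the transition state of the exo ortho path. Along the reaction coordinate, the transition state is early in all four paths.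

How high does each transition state stand? For the energies, the level is ωB97M-V/def2-TZVP//B3LYP-D3(BJ)/def2-SVP in the gas phase and the energies are given in electronic energy, unless something else is named; a barrier is counted from the separated molecules. The endo ortho path has an 11.8 kcal/mol barrier in electronic energy above the separated molecules at ωB97M-V/def2-TZVP//B3LYP-D3(BJ)/def2-SVP in the gas phase on the endo ortho path. The exo meta path shows a 13.6 kcal/mol barrier in electronic energy above the separated molecules at ωB97M-V/def2-TZVP//B3LYP-D3(BJ)/def2-SVP in the gas phase on the exo meta path. The endo meta path comes to a 13.6 kcal/mol barrier in electronic energy above the separated molecules at ωB97M-V/def2-TZVP//B3LYP-D3(BJ)/def2-SVP in the gas phase on the endo meta path. The exo ortho path has a 12.6 kcal/mol barrier in electronic energy above the separated molecules at ωB97M-V/def2-TZVP//B3LYP-D3(BJ)/def2-SVP in the gas phase on the exo ortho path.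

Does the name matter within the ortho pairing? The barrier in electronic energy above the separated molecules at ωB97M-V/def2-TZVP//B3LYP-D3(BJ)/def2-SVP in the gas phase of the endo ortho path and that of the exo ortho path lie 0.8 kcal/mol apart, which counts as about the same. On these two paths, the endo ortho path and the exo ortho path lie too close to name a winner.

And within the meta pairing? Here the barrier in electronic energy above the separated molecules at ωB97M-V/def2-TZVP//B3LYP-D3(BJ)/def2-SVP in the gas phase on the endo meta path, 13.6 kcal/mol, and that on the exo meta path, 13.6 kcal/mol, are about the same.

What happens across the two pairings? Under the endo name, from the endo meta path to the endo ortho path the barrier in electronic energy above the separated molecules at ωB97M-V/def2-TZVP//B3LYP-D3(BJ)/def2-SVP in the gas phase goes down by 1.8 kcal/mol, from 13.6 kcal/mol to 11.8 kcal/mol. Crossing from one exo path to the other, the barrier in electronic energy above the separated molecules at ωB97M-V/def2-TZVP//B3LYP-D3(BJ)/def2-SVP in the gas phase on the exo meta path, 13.6 kcal/mol, and that on the exo ortho path, 12.6 kcal/mol, are about the same. Setting the exo meta path beside the endo ortho path, from the exo meta path to the endo ortho path the barrier in electronic energy above the separated molecules at ωB97M-V/def2-TZVP//B3LYP-D3(BJ)/def2-SVP in the gas phase goes down by 1.8 kcal/mol, from 13.6 kcal/mol to 11.8 kcal/mol. The whole series spans a range of 1.8 kcal/mol between the lowest and the highest value of the barrier in electronic energy above the separated molecules at ωB97M-V/def2-TZVP//B3LYP-D3(BJ)/def2-SVP in the gas phase in the series.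

What sets the four transition states apart in their structure? One question is how evenly the two new bonds grow. In rising order of the synchronicity at the transition state: the exo ortho path, 0.79, and the endo ortho path, 0.80, about the same; the endo meta path, 0.86, and the exo meta path, 0.88, about the same.

Another question is what charge the diene ends carry. The endo ortho saddle point has a charge of -0.01 e on C2 at the transition state of the endo ortho path beside a charge of -0.11 e on C8. The endo meta saddle point has a charge of 0.01 e on C2 at the transition state of the endo meta path beside a charge of -0.12 e on C8.

What energy does each path release on reaching its product? The endo ortho path has a reaction energy of -33.2 kcal/mol in electronic energy between the separate, relaxed molecules of the two sides at ωB97M-V/def2-TZVP//B3LYP-D3(BJ)/def2-SVP in the gas phase on the endo ortho path. The exo ortho path shows a reaction energy of -33.1 kcal/mol in electronic energy between the separate, relaxed molecules of the two sides at ωB97M-V/def2-TZVP//B3LYP-D3(BJ)/def2-SVP in the gas phase on the exo ortho path. The exo meta path comes to a reaction energy of -32.5 kcal/mol in electronic energy between the separate, relaxed molecules of the two sides at ωB97M-V/def2-TZVP//B3LYP-D3(BJ)/def2-SVP in the gas phase on the exo meta path. The endo meta path has a reaction energy of -31.7 kcal/mol in electronic energy between the separate, relaxed molecules of the two sides at ωB97M-V/def2-TZVP//B3LYP-D3(BJ)/def2-SVP in the gas phase on the endo meta path.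

One last look goes to the two ortho paths at the level of the geometries. The exo ortho path has a 5.6 kcal/mol barrier in electronic energy above the separated molecules at B3LYP-D3(BJ)/def2-SVP in the gas phase on the exo ortho path. The endo ortho path shows a 5.6 kcal/mol barrier in electronic energy above the separated molecules at B3LYP-D3(BJ)/def2-SVP in the gas phase on the endo ortho path.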